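In `[CH:1]#[N+:2][O-:3].COC(=O)[C:6]#[C:8]c1ccccc1>>COC(=O)[c:6]1[cH:1][n:2][o:3][c:8]1-c1ccccc1` the bonds to be made are C1-C6 and O3-C8. The step drawn here, read from left to right, is a 1,3-dipolar cycloaddition of a nitrile oxide to an alkyne. The nitrile oxide is a chain of three atoms, C1, N2 and O3. C1 carries one hydrogen and no other substituent, and a triple bond joins it to N2. N2 bears a formal positive charge, and O3, the terminal atom, a formal negative charge. The alkyne is methyl phenylpropiolate, whose triple bond runs between C6 and C8. C6 carries the methyl ester group through that group's carbonyl carbon, and C8 carries the phenyl group. The drawing fixes the pairing of the ends: C1, the hydrogen-bearing end of the nitrile oxide, joins C6, the ester-bearing alkyne carbon, and O3, the oxygen end, joins C8, the phenyl-bearing alkyne carbon. In the product these five atoms make up one five-membered ring, an isoxazole, in the sequence O3, N2, C1, C6, C8. The triple bond C1-N2 is drawn there as a ring double bond, and the triple bond C6-C8 is drawn as a ring double bond too. N2 and O3 bear no formal charge in the product. The ester group and the phenyl group stand on neighbouring ring carbons. The zero of every barrier is the separated molecules; the structures are the gas-phase ones throughout, and a solvent model is laid on them in single-point calculations; all barriers rest on electronic energies from B3LYP-D3(BJ)/def2-SVP. This step's barrier is 8.0 kcal/mol in the gas phase and 10.2 kcal/mol in a conductor-like polarizable continuum model of toluene, and the shift is +2.2 kcal/mol. With 285 steps of this class counted, the same change of medium shifts the barrier by +1.1 kcal/mol in the median, and by +0.6 kcal/mol to +1.6 kcal/mol in eight of ten; this step is one of the counted; it lies above that span. If a further step of this class is in question, the barrier in the conductor-like model of toluene is estimated as the one in the gas phase plus 1.1 kcal/mol, plus or minus 0.5 kcal/mol (so far does the span reach from its median); the margin tells how well the one medium's barrier can stand in for the other's, nothing on the continuum model's accuracy. For the step at hand, 8.0 kcal/mol plus 1.1 kcal/mol gives 9.1 kcal/mol; the calculation in the conductor-like model of toluene gives 10.2 kcal/mol; the gap, 1.1 kcal/mol, lies outside the margin; the barrier in the gas phase, left as it is, lies 2.2 kcal/mol from the value computed in the conductor-like model of toluene.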